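Let us write the step up on the board: `CO[C:1](=[O:4])[N-:9][N+:5]#[C:7]c1ccc([N+](=O)[O-])cc1>>CO[c:1]1[o:4][c:7](-c2ccc([N+](=O)[O-])cc2)[n:5][n:9]1`. We read along the chain from the aryl end. C7 carries the nitrophenyl ring and is triply bonded to N5, which bears a formal plus charge. Next to N5 sits N9, with a formal minus charge, and N9 carries the carbonyl carbon C1. On C1 we have the methoxy group and the carbonyl oxygen O4. As drawn, from left to right, this step is a ring closure of an N-acyl nitrile imine to a 1,3,4-oxadiazole. The ring closes through the carbonyl oxygen of the alkoxycarbonyl group on nitrogen, not through that group's alkoxy oxygen.

What has to change in the drawing? C7-O4 forms, and the product holds a five-membered ring. C1-O4 drops to a single bond, N9-C1 rises to a double bond, and C7-N5 drops to a double bond. How far has the new bond come at the transition state, where do the other three stand, and what happens to the charge on the two atoms that meet?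

Bond orders are Wiberg bond orders in the IAO basis and charges are IAO charges, at B3LYP-D3(BJ)/def2-SVP. The new bond has its end point in C7-O4 measuring 1.38 Å at the product end of the path. The optimised structure of the transition state has C7-O4 measuring 2.18 Å at the transition state and a C7-O4 bond order of 0.25. Put as progress, C7-O4 has covered 22% of the way to its product bond order. For the other three bonds, the same structure shows an N9-C1 bond order of 1.19, a C7-N5 bond order of 2.12 and a C1-O4 bond order of 1.53. The two atoms that meet start with a charge of 0.09 e on C7 at the reactant end of the path and a charge of -0.51 e on O4. Then the calculation shows a charge of 0.20 e on C7 at the transition state and a charge of -0.49 e on O4.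

Where does this place the transition state between the two ends? The transition state is early, and along the path the bonds change in one stage.

How high is the climb? The level is ωB97M-V/def2-TZVP//B3LYP-D3(BJ)/def2-SVP in the gas phase and the energies are given in electronic energy, unless something else is named; a barrier is counted from the minimum at the reactant end of the path. The calculation gives a 9.1 kcal/mol barrier above the minimum at the reactant end of the path, in electronic energy at ωB97M-V/def2-TZVP//B3LYP-D3(BJ)/def2-SVP in the gas phase. And where does the step end? The path closes with a reaction energy of -28.2 kcal/mol between the minima at the two ends of the path, in electronic energy at ωB97M-V/def2-TZVP//B3LYP-D3(BJ)/def2-SVP in the gas phase.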